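What can be read off the drawing before any number is asked for? The reactant `C1CCN(/[CH:7]=[CH:3]\[O:5][CH2:4][CH:6]=[CH2:1])C1` carries a pyrrolidine ring, five atoms as drawn, whose nitrogen is bonded to C7. C7 is double-bonded to C3, C3 bears the oxygen O5, and O5 is joined to the methylene carbon C4 of an allyl group, which runs on through C6 to the terminal methylene C1. In the product `C1CCN([C@@H:7]([CH2:1][CH:6]=[CH2:4])[CH:3]=[O:5])C1` the same nitrogen still sits on C7, but C7 now holds the allyl chain, and C3 has become an aldehyde carbon.

Which bonds must change to get from one drawing to the other? C7-C1 forms. O5-C4 breaks. C3-O5 rises to a double bond and C4-C6 rises to a double bond. C7-C3 drops to a single bond and C6-C1 drops to a single bond. At the transition state the reacting atoms form a ring of six atoms, in a chair shape.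

What would one expect from the structures alone? The forecaster reasoned that the nitrogen on C7 pushes electron density into the vinyl ether and makes C7 nucleophilic toward C1 (a mistake, since an enamine nitrogen makes the far carbon, here C3, nucleophilic), so that the barrier should lie below that of a plain allyl vinyl ether. It reasoned that the same donor makes the breaking bond stretch before the new one has closed, so that O5-C4 should change before C7-C1. The forecaster judged the reaction strongly exothermic, and it expected an early transition state for that reason. With a single transition state and nothing like a shelf on the way, the forecaster expected one stage.

A sceptic needs the conventions before any figure. On energies, barriers are counted from the minimum at the reactant end of the path; unless something else is named they are given in electronic energy, in the gas phase, at B3LYP-D3(BJ)/def2-SVP. On the electronic measures, charges are IAO charges and bond orders are Wiberg bond orders in the IAO basis.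

Where do the two sigma bonds stand on the climb? Look at the gap between C7 and C1 and at the oxygen's hold on C4: 24% into the stretch of the path in which the bonds change, the electronic energy at B3LYP-D3(BJ)/def2-SVP in the gas phase stands at 19.1 kcal/mol above the minimum at the reactant end of the path; C7-C1 is 2.70 Å long (bond order 0.12), O5-C4 is 1.89 Å long (0.51).

How high is the top? The path crests at a 19.9 kcal/mol barrier in electronic energy above the minimum at the reactant end of the path at B3LYP-D3(BJ)/def2-SVP in the gas phase. A single-point energy on the same geometries yields a 28.0 kcal/mol barrier in electronic energy above the minimum at the reactant end of the path at ωB97M-V/def2-TZVP//B3LYP-D3(BJ)/def2-SVP in the gas phase. On the height, the blind forecast of 22.0 kcal/mol for the barrier in electronic energy above the minimum at the reactant end of the path at B3LYP-D3(BJ)/def2-SVP in the gas phase came out 2.1 kcal/mol too high.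

Where along the bond changes does that crest lie? The blind forecast that the transition state would be early does not hold: judged by how far the bond changes have come, the transition state is central.

What do the same two distances show beyond the crest? There, 49% into the stretch of the path in which the bonds change, the electronic energy at B3LYP-D3(BJ)/def2-SVP in the gas phase stands at 18.2 kcal/mol above the minimum at the reactant end of the path; C7-C1 is 2.45 Å long (bond order 0.29), O5-C4 is 2.27 Å long (0.20).

Does one bond go and then the other? The blind forecast that O5-C4 would change before C7-C1 along the path holds: along the path C7-C1 lags behind O5-C4.

One question is left, whether the changes fall into separate episodes. As for the form of the path, the forecast that the path would run in one stage holds: along the path the bonds change in one stage.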